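Question: what barrier and what transition state belong to the step `C[N+:1](=[CH2:6])[N-:9]C(=O)c1ccccc1.FC[C:2]#[CH:4]>>C[N:1]1[CH2:6][CH:4]=[C:2](CF)[N:9]1C(=O)c1ccccc1`, judged first from the structures alone and then by calculation?

The forecaster could see the structures, the bonds that change, the level and the medium, but it could see no number from the calculation.

As drawn, from left to right, this step is a 1,3-dipolar cycloaddition of an azomethine imine to an alkyne.

Partner A is `[CH2:6]=[N+:1](C)[N-:9]C(=O)c1ccccc1`, which bears N1, C6 and N9, and partner B is `[CH:4]#[C:2]CF`, which bears C2 and C4. In partner A, N1 carries a methyl group and the formal positive charge, and it is double-bonded to the methylene carbon C6. N1 is also joined to N9, which carries the benzoyl group and the formal negative charge. In partner B, the terminal carbon C4 carries a hydrogen, C2 carries the fluoromethyl group, and a triple bond joins the two. The bonds to be made are C6-C4 and N9-C2. The drawn product `CN1CC=C(CF)N1C(=O)c1ccccc1` is a five-membered ring with one carbon-carbon double bond.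

The forecaster reasoned that the iminium carbon C6 would be strongly electrophilic and that the terminal carbon C4 would be the better donor. It reasoned that the lone pair of N9 would be delocalized into the benzoyl group and that N9 would then be a poorer donor. It also thought that the greater substitution of C2 would hold the nitrogen-carbon bond back. The forecaster concluded that C6-C4 should be the shorter of the two forming bonds at the transition state. The forecaster judged the step to be strongly exothermic, and it concluded that the transition state should be early. It reasoned that the benzoyl group would stabilise the dipole and that the alkyne would be only mildly activated, and it judged the barrier from these two points.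

The calculation begins with the geometry of the saddle point. The path has a single stage. The optimised transition state has C6-C4 at 2.14 Å at the transition state. The forecast of 2.22 Å for C6-C4 came out 0.08 Å too long, which counts as a hit. The other forming bond appears as N9-C2 at 2.45 Å. The forecast of 2.50 Å for N9-C2 came out 0.05 Å too long, which counts as a hit. For scale, the ring holds C6-C4 at 1.51 Å at the product end of the path and N9-C2 at 1.42 Å.

How far have these bonds come at the saddle point? Bond orders are Wiberg bond orders in the IAO basis and charges are IAO charges, at B3LYP-D3(BJ)/def2-SVP. The forming bonds appear as C6-C4 with a bond order of 0.35 at the transition state and N9-C2 with a bond order of 0.20. The drawn double and triple bonds show C6-N1 with a bond order of 1.41 and C4-C2 with a bond order of 2.53. As a share of the whole change, C6-C4 has made 34% of its change in bond order, and N9-C2 has made 18% of its change in bond order. The two forming bonds have made 26% of their change in bond order on average. The blind forecast that the transition state would be early holds: the transition state is early.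

The saddle point has a single imaginary frequency of 349i cm-1, and C6-C4 makes up 83% of the stretching of the two forming bonds in the imaginary mode. At the transition state, N9-C2 is less advanced than C6-C4.

For the frontier orbitals of the two partners, the gap from the HOMO of partner B to the LUMO of partner A at B3LYP-D3(BJ)/def2-SVP, 5.8 eV, is smaller than the gap from the HOMO of partner A to the LUMO of partner B at B3LYP-D3(BJ)/def2-SVP, 6.3 eV. As for charge, partner A has given up 0.03 e of charge at the transition state, and partner B has taken up 0.03 e of charge at the transition state.

The energies remain. The setting, unless another is named: free energy (low modes after Grimme, 1 M), ωB97M-V/def2-TZVP//B3LYP-D3(BJ)/def2-SVP, the gas phase, with a barrier measured from the complex of the two partners. The electronic cost of distorting the two partners comes first. The electronic distortion energy of partner B at B3LYP-D3(BJ)/def2-SVP in the gas phase, 8.7 kcal/mol, is smaller than that of partner A, 14.0 kcal/mol. Then comes an electronic interaction energy of -17.1 kcal/mol between the two distorted partners at the transition state at B3LYP-D3(BJ)/def2-SVP in the gas phase. Across the whole step the calculation has a -50.3 kcal/mol reaction energy between the minima at the two ends of the path, in free energy (low modes after Grimme, 1 M) at ωB97M-V/def2-TZVP//B3LYP-D3(BJ)/def2-SVP in the gas phase. The free-energy climb comes next. One set of structures, the saddle point and the minima on both sides as optimised at B3LYP-D3(BJ)/def2-SVP, gives a barrier in free energy (low modes after Grimme, 1 M) above the complex of the two partners in the gas phase of 11.1 kcal/mol at B3LYP-D3(BJ)/def2-SVP, 14.3 kcal/mol at M06-2X/6-311+G(d,p), 15.5 kcal/mol at M06-2X/def2-TZVP, 15.0 kcal/mol at ωB97X-D/def2-TZVP and 14.5 kcal/mol at ωB97M-V/def2-TZVP. The blind forecast of 22.0 kcal/mol for the barrier in free energy (low modes after Grimme, 1 M) above the complex of the two partners at ωB97M-V/def2-TZVP//B3LYP-D3(BJ)/def2-SVP in the gas phase came out 7.5 kcal/mol too high.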